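Notes to self on a pair of carbamate fragmentations. Reading the drawn structures: the methyl member is `C[O:6][C:3](=O)[N:8](C)[CH2:1]C`, the hydrogen member is `C[O:6][C:3](=O)[NH:8][CH2:1]C`. In both, N8 is bonded to the carbonyl carbon C3 and to the methylene carbon C1 of an ethyl group, and C3 also bears the methoxy oxygen O6. The whole step for the methyl member is `C[O:6][C:3](=O)[N:8](C)[CH2:1]C>>C[O:6][CH2:1]C.C[N:8]=[C:3]=O`. Between reactant and products, C1-O6 forms, C1-N8 breaks and C3-O6 breaks. The products are the ether `C[CH2:1][O:6]C` in both cases, plus `C[N:8]=[C:3]=O` or `[NH:8]=[C:3]=O`. The reacting atoms O6, C3, N8 and C1 form a ring of four atoms at the transition state.

The one change sits directly on N8: a methyl group or a hydrogen. N8 is an atom whose bond to C1 breaks, and the varied group is not on the migrating carbon.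

What would one guess from the structures alone? The forecaster reasoned that a methyl group on N8 would donate toward the developing cumulene. It also thought that the methyl group would weaken the bond from N8 to C1 in the reactant and make it easier to stretch. Against this, the forecaster argued that the methyl group would stabilise the reactant somewhat through stronger amide-type donation from nitrogen. It judged that the first effect would prevail. The forecaster expected the methyl member to have the lower barrier, and it expected only a slight gap, since the substituent was thought to act from the leaving nitrogen and not from the migrating carbon.

Conventions for everything below: the level is B3LYP-D3/TZVP in the gas phase and the energies are given in electronic energy, unless something else is named; a barrier is counted from the reactant as the data set optimised it on its own. The energies are the RGD1 data set's own, at B3LYP-D3/TZVP; the set assigned each saddle point to its reaction with a trained classifier and reports no path followed from any of them at a DFT level; bond orders and charges are ours, at B3LYP-D3(BJ)/def2-SVP on the data set's geometries. On which member: the blind forecast that the methyl member would have the lower barrier holds: the barrier in electronic energy at B3LYP-D3/TZVP in the gas phase (above the reactant as the data set optimised it on its own) for the hydrogen member, 85.9 kcal/mol, is higher than that for the methyl member, 84.0 kcal/mol. As for the size of the separation, the blind forecast of 2.0 kcal/mol for the gap by which the methyl member would lie below the other, both barriers taken in electronic energy at B3LYP-D3/TZVP in the gas phase (above the reactant as the data set optimised it on its own), came out 0.1 kcal/mol too large, which counts as a hit. Stated from one member to the other, the barrier in electronic energy at B3LYP-D3/TZVP in the gas phase (above the reactant as the data set optimised it on its own) of the methyl member lies 1.9 kcal/mol below that of the hydrogen member.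

Now the two saddle points, bond by bond. For the meaning of the shares: bond orders are Wiberg bond orders in the IAO basis, at B3LYP-D3(BJ)/def2-SVP on the data set's geometries. The changed group is on N8. The bond to ask about is C1-N8, set against its partner at C1. In the methyl case, at the transition state of the methyl member, C1-N8 is further along than C1-O6, and at the transition state of the methyl member, C1-N8 is further along than C3-O6. Turning to the other compound, C1-N8 is further along than C1-O6 at the transition state of the hydrogen member, and at the transition state of the hydrogen member, C1-N8 is further along than C3-O6. On position, the transition state is central in both members. Side by side, the two members are about the same in the mean share of their change in bond order that the three forming and breaking bonds have made, the share of its change in bond order that C1-O6 has made, the share of its change in bond order that C1-N8 has made, the share of its change in bond order that C3-O6 has made and the synchronicity, all at the transition state. What about the products relative to the reactant? From the calculation, the reaction energy in electronic energy at B3LYP-D3/TZVP in the gas phase (between the molecules of the two sides, each as the data set optimised it on its own) for the hydrogen member, 24.8 kcal/mol, and that for the methyl member, 24.3 kcal/mol, are about the same.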